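Which bonds change in `CC(=O)[CH:1]=[N+:8]=[N-:6].CC(C)(C)[C:9]#[C:5]C>>CC(=O)[C@H:1]1[N:8]=[N:6][C:5](C)=[C:9]1C(C)(C)C`, what is the barrier of this step in two kinds of calculation, and what does that allow for a next step of its kind?

The step must make C1-C9 and N6-C5. C1-N8 drops to a single bond, and C9-C5 passes from a triple bond to a double bond. The step drawn here, read from left to right, is a 1,3-dipolar cycloaddition of a diazo compound to an alkyne.

In `CC(=O)[CH:1]=[N+:8]=[N-:6]`, C1 bears one hydrogen and an acetyl group and is doubly bonded to N8, which carries the formal positive charge; the terminal N6 carries the formal negative charge. In `C[C:5]#[C:9]C(C)(C)C`, both alkyne carbons are substituted: C9 bears a tert-butyl group and C5 a methyl group. The product `CC(=O)[C@H:1]1[N:8]=[N:6][C:5](C)=[C:9]1C(C)(C)C` is a five-membered ring closed by the two new bonds, with the formal charges gone: C1 now carries four single bonds, to its hydrogen, the acetyl carbon, N8 and C9, and the ring double bond between C5 and C9 bears the methyl and tert-butyl groups.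

Barriers from the complex of the two partners, in electronic energy, in the gas phase, on geometries optimised at B3LYP-D3(BJ)/def2-SVP. The barrier of this step: 24.4 kcal/mol at B3LYP-D3(BJ)/def2-SVP; 25.7 kcal/mol at B3LYP-D3(BJ)/def2-TZVP; the move, +1.3 kcal/mol. The moves of 54 steps computed alike in its class have the median +0.7 kcal/mol; the middle eight tenths reach from 0.0 kcal/mol to +1.2 kcal/mol: this step lies over the upper end of that span. The B3LYP-D3(BJ)/def2-TZVP barrier of a next step computed alike is estimated from its B3LYP-D3(BJ)/def2-SVP barrier by adding the class's median, and 0.7 kcal/mol is the allowance: the sum lay that near in eight of ten or more of the steps counted. Left as they are, this step's two barriers are 1.3 kcal/mol apart; the sum with the median is 25.1 kcal/mol, 0.6 kcal/mol the distance left: within the allowance; that allowance is the span's longer side from the median: a step can lie beyond the end nearer the median and within the allowance. The 54 steps counted do not include this step.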